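`c1ccc([C:1]#[N+:9][CH2-:4])cc1.NC(=O)[CH:8]=[CH2:2]`

Two bonds have to be made here, and it is worth being strict about which ones. C1-C8 forms and C4-C2 forms. No bond of either partner is lost outright. The starting molecules are `c1ccc([C:1]#[N+:9][CH2-:4])cc1` and `NC(=O)[CH:8]=[CH2:2]`, and what comes out is `NC(=O)[C@H:8]1[C:1](c2ccccc2)=[N:9][CH2:4][CH2:2]1`.

What can be read from the drawings alone? In the phenyl-bearing partner, C1 carries the phenyl ring and is drawn with a triple bond to N9, which holds a formal positive charge. C4 is the methylene end on the other side of N9 and holds the formal negative charge. In the other partner, C8 carries the amide group and C2 is the unsubstituted methylene end of the alkene. C1 is joined to C8 and C4 to C2, so a ring closes. The ring of the drawn product has five members: four carbon atoms and one nitrogen atom. Inside it, C8-C2 drops to a single bond and C1-N9 drops from a triple to a double bond. At the saddle point, the calculation classifies the amide carbonyl group as s-cis to the reacting C8-C2 double bond.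

The drawings leave several things open. How high is the barrier? Where on the path does the transition state lie? Do the two new bonds change in one stage or in several? Where do the four carbon atoms stand near each end of the path?

Before any bond order is quoted, its meaning has to be fixed: the charges are IAO charges and the bond orders are of Wiberg's kind, in the IAO basis. An energy likewise needs a convention before it means anything, and here the level is B3LYP-D3(BJ)/def2-SVP in the gas phase and the energies are given in electronic energy, unless something else is named; a barrier is counted from the complex of the two partners.

Begin at the reactant end, and look at the two gaps that have to close, from C1 to C8 and from C4 to C2. In the computed path, 1% into the stretch of the path in which the bonds change, the electronic energy at B3LYP-D3(BJ)/def2-SVP in the gas phase stands at 3.4 kcal/mol above the complex of the two partners; C1-C8 is 2.83 Å long (bond order 0.04), C4-C2 is 2.95 Å long (0.07).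

The next thing to know is the position of the saddle point. According to the calculation, the transition state comes at 36% of the stretch of the path in which the bonds change. What does that say about its character? Here the verdict is that judged by how far the bond changes have come, the transition state is early.

Then the height. The path's own top amounts to a barrier of 5.9 kcal/mol in electronic energy above the complex of the two partners at B3LYP-D3(BJ)/def2-SVP in the gas phase. A sceptic asks whether a second functional on the same geometry gives another number, and it yields a barrier of 8.0 kcal/mol in electronic energy above the complex of the two partners at ωB97M-V/def2-TZVP//B3LYP-D3(BJ)/def2-SVP in the gas phase.

Now the question of stages. The analysis of the path finds that along the path the bonds change in one stage. For each new bond there is also a midpoint to quote. For one bond, C1-C8 is half changed at 64% of the stretch of the path in which the bonds change. For the other, C4-C2 is half changed at 49% of that stretch.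

What remains is the product end. The same two contacts are the ones to inspect again, this time as ring bonds, along with the energy of the system there. On the computed path, 98% into the stretch of the path in which the bonds change, the electronic energy at B3LYP-D3(BJ)/def2-SVP in the gas phase stands at 46.7 kcal/mol below the complex of the two partners; C1-C8 is 1.72 Å long (bond order 0.86), C4-C2 is 1.56 Å long (0.98).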